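What separates the barrier of the step `C[C:7](C)=[NH:3].C=[CH:8][CH:2](N)[OH:6]>>N[CH:2]=[O:6].C=[CH:8][C:7](C)(C)[NH2:3]` at two levels of theory, where does the step stand among its like, and what is to be allowed for on a next step of that kind?

The carbon C2 of `C=[CH:8][CH:2](N)[OH:6]` bears four groups as drawn: a hydroxyl group, an amino group, a hydrogen and a vinyl group, attached through C8. The hydroxyl group consists of O6 and its hydrogen H6. The other reactant, `C[C:7](C)=[NH:3]`, is an imine: C7 carries two methyl groups and a double bond to N3, and N3 carries one hydrogen. What is called its class here: steps of two public data sets, computed anew, whose bonds form, break and change in order between the same elements and in the same pattern as this one's.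

Two bonds form and two break. The vinyl group passes from C2 to C7: C2-C8 breaks and C8-C7 forms. The hydrogen H6 passes from oxygen to nitrogen: O6-H6 breaks and H6-N3 forms. In the same step C2-O6 rises to a double bond and C7-N3 drops to a single bond. The amino group on C2 and the two methyl groups on C7 stay in place, and the double bond of the vinyl group stands as drawn on both sides. At the saddle point the reacting atoms N3, H6, O6, C2, C8 and C7 form a ring of six atoms. Of the products, `N[CH:2]=[O:6]` is formamide, with O6 now the carbonyl oxygen on C2. The amine `C=[CH:8][C:7](C)(C)[NH2:3]` has C7 bearing C8 and N3 beside its two methyl groups, and N3 now carries two hydrogens.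

Counted from the separated molecules: electronic energies, gas phase, geometries from B3LYP-D3(BJ)/def2-SVP throughout. At M06-2X/def2-TZVP this step's barrier is 51.7 kcal/mol, at ωB97M-V/def2-TZVP 51.8 kcal/mol: a move by +0.1 kcal/mol. Its class, 130 steps computed alike, has a median of +0.6 kcal/mol for that change, with eight of ten from -0.6 kcal/mol to +1.4 kcal/mol: this step lies inside that span. What to allow for on a next step of this class computed alike: 1.2 kcal/mol around the barrier at M06-2X/def2-TZVP with the class's median added, as in eight of ten or more of these steps. For this step too the sum came within the allowance: 52.3 kcal/mol, 0.5 kcal/mol from its barrier at ωB97M-V/def2-TZVP; without the median added the miss is 0.1 kcal/mol; this step is one of the 130 steps counted.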